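`[CH2:4]=[CH:3][CH:5]=[CH2:2].C1CC1[CH:6]=[O:7]>>C1CC1[C@@H:6]1[CH2:4][CH:3]=[CH:5][CH2:2][O:7]1`

`C/[CH:2]=[CH:5]/[CH:3]=[CH2:4].C1CC1[CH:6]=[O:7]>>C[C@H:2]1[CH:5]=[CH:3][CH2:4][C@@H:6](C2CC2)[O:7]1`

As drawn, from left to right, either reaction is a hetero-Diels-Alder reaction of a diene with a heterodienophile.

The single change between the two structures stands on C2: the methyl member carries a methyl group there in place of one of the two hydrogens that C2 has in the hydrogen member. In the hydrogen member the diene is butadiene, with C2 as a methylene end; in the methyl member it is trans-pentadiene, with C2 bearing one hydrogen and the methyl group. The partner in each is cyclopropanecarbaldehyde, whose aldehyde carbon C6 carries the cyclopropyl group and is double-bonded to O7. In both members two bonds form: C4-C6 joins one diene end to the aldehyde carbon, and C2-O7 joins the other diene end to the oxygen. C6-O7 drops to a single bond, as do C4-C3 and C5-C2, and C3-C5 rises to a double bond. The changed group therefore stands directly on a reacting atom, one that receives a new bond. The products are dihydropyrans, six-membered rings of five carbons and one oxygen, with the ring double bond between C3 and C5 and the cyclopropyl group on C6. The methyl member's product also bears the methyl group on C2, and as drawn has stereocentres at C2 and C6; the hydrogen member's product has one, at C6.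

The kind of energy and the medium stay the same throughout: electronic energy, in the gas phase; for either member a barrier is the height above the separated molecules; at 1.0 kcal/mol or less a gap counts as too close to call; one set of geometries, from B3LYP-D3(BJ)/def2-SVP, serves both levels.

The barriers at M06-2X/def2-TZVP are 28.9 kcal/mol for the hydrogen member and 26.3 kcal/mol for the methyl member; between the two lies a gap of 2.6 kcal/mol, the methyl member being the lower.

At ωB97M-V/def2-TZVP one finds a barrier of 29.0 kcal/mol for the hydrogen member and of 25.7 kcal/mol for the methyl member; the methyl member's is the lower by 3.3 kcal/mol.

The barriers move by +0.1 kcal/mol for the hydrogen member and by -0.6 kcal/mol for the methyl member between M06-2X/def2-TZVP and ωB97M-V/def2-TZVP; with its sign, as the methyl member's barrier less the hydrogen member's, the gap reads -2.6 kcal/mol and then -3.3 kcal/mol: a move of 0.7 kcal/mol.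

For the 527 pairs counted in this class, which 530 reactions make up, the sizes of the moves have these medians: 0.5 kcal/mol for a barrier, 0.2 kcal/mol for a gap; for eight of ten gaps the move is 0.4 kcal/mol or less; counted over the 379 pairs whose gap is called at M06-2X/def2-TZVP: the same order at ωB97M-V/def2-TZVP in 361, the other order in none, too close to call in 18; this pair is among those counted.

If a further pair of this class is in question, the gap at M06-2X/def2-TZVP carries over to ωB97M-V/def2-TZVP as it is, within 0.4 kcal/mol in eight cases of ten; a barrier by itself moves by 0.5 kcal/mol in the median, at least twice as far as a gap (0.2 kcal/mol); these numbers are on the change of level alone, not on how true either level is.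

This pair's gap moves by 0.7 kcal/mol, beyond the 0.4 kcal/mol that eight of ten keep; the order of the two holds, with the methyl member the lower at M06-2X/def2-TZVP as at ωB97M-V/def2-TZVP.

How often such an estimate holds was counted on some computed cases of the class; for further cases it may hold less often.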